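In `C/[CH:6]=[CH:9]/[CH2:2][CH2:5]/[CH:8]=[CH:3]/C1CC1>>C[C@H:6]([CH:9]=[CH2:2])[C@@H:3](C1CC1)[CH:8]=[CH2:5]`, C6-C3 forms. C2-C5 breaks.

The step drawn here, read from left to right, is a Cope rearrangement.

What is the starting molecule? It is an open-chain diene. Its six labelled atoms run in one line: C6, C9, C2, C5, C8, C3. C6-C9 and C8-C3 are its two double bonds, both drawn trans. C2 and C5 are the two methylene groups between those double bonds, and C2-C5 is the single bond that joins them.

What happens to the remaining bonds of that line? C6-C3 joins the two ends of the line, and C2-C5 is cut at its middle. The other four bonds change their order. C6-C9 drops to a single bond, and C8-C3 drops to a single bond. C9-C2 rises to a double bond, and C5-C8 rises to a double bond.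

What is the product? It is again an open-chain diene, now with C6 and C3 as the neighbouring atoms at its middle. C9-C2 and C5-C8 are the double bonds of two vinyl groups, one on C6 and one on C3. C2 and C5 are the methylene ends of those vinyl groups.

What do the reacting atoms bear? C6 bears a methyl group in both structures, and C3 bears a cyclopropyl group in both structures. The cyclopropyl group is a ring of three carbons, and none of its bonds changes in this step. C9 and C8 each carry one hydrogen and no other group, in reactant and product alike. C2 and C5 carry two hydrogens each on both sides of the arrow. C2-C5 thus joins two unsubstituted methylene carbons, whereas C6-C3 joins a carbon with a methyl group to a carbon with a cyclopropyl group.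

What does the new bond leave at its two ends? C6 holds the methyl group, a hydrogen, a vinyl group and C3. C3 holds the cyclopropyl group, a hydrogen, a vinyl group and C6. Each is a stereocentre, and the product is drawn with a defined configuration at both.

What shape do the reacting atoms take at the saddle point? C6, C9, C2, C5, C8 and C3 form a ring of six atoms there, in the shape of a boat.

At B3LYP-D3(BJ)/def2-SVP in the gas phase: electronic energies, counted from the minimum at the reactant end of the path; a bond's progress is the share made of its change in Wiberg bond order between the path's two ends. 42.2 kcal/mol is the barrier, +6.0 kcal/mol the reaction energy. At the saddle point C6-C3 measures 2.30 Å (bond order 0.37) and C2-C5 measures 2.34 Å (bond order 0.32).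

At the saddle point the two forming and breaking bonds have come 53% of their way on the mean; its class, 509 steps computed alike, has a median of 49%, with eight of ten from 47% to 53%: this step lies at the upper edge of that span, within a point of its end. Of these steps the half with a reaction energy of -2.0 kcal/mol or under has its saddle points at a median of 48%, the other half at 50%: in this class the bonds have come less far at the saddle points of the steps with the lower reaction energies; this step is of the half with the higher reaction energies. Three classes, computed alike and ordered by their median reaction energies, each with that median and, behind it, the median of how far the bonds have come at its saddle points: 149 steps of the kind a 1,3-dipolar cycloaddition of a nitrile imine to an alkyne: -107.9 kcal/mol, 15%; 174 steps of the kind a 6 pi electrocyclic ring closure: -22.7 kcal/mol, 40%; this step's own class, 509 steps: -2.0 kcal/mol, 49%. A next step of this step's class has 4 points to allow for around the class's median: eight of ten or more of its steps keep within that; less far the lower that next step's reaction energy. This step's barrier is better taken from ωB97M-V/def2-TZVP, which on the same geometries gives 49.7 kcal/mol.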